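The bonds that have to be made and broken are named by the labels of `CC(=O)[C@H:1]1[C:4](=O)[O:6][C:8]1=C(C)C>>CC(=O)[CH:1]=[C:4]=O.CC(C)=[C:8]=[O:6]`: C1-C8, C4-O6, C1-C4 and O6-C8. As drawn, from left to right, this step is a [2+2] cycloreversion of a 4-alkylidene beta-lactone to two ketenes.

The reactant, `CC(=O)[C@H:1]1[C:4](=O)[O:6][C:8]1=C(C)C`, holds a four-membered ring, and all four of these bonds lie in it. Going round the ring, C1 is joined to C4, C4 to O6, O6 to C8, and C8 back to C1. Two of the ring bonds break, and these two share no atom: C1-C8 breaks, and C4-O6 breaks. The other two ring bonds remain as links between their atoms: C1-C4 rises to a double bond, and O6-C8 rises to a double bond. No bond forms between atoms that are unbonded in the reactant.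

Each ring atom carries something different. C1 bears a hydrogen and an acetyl group, and it is the one stereocentre of the reactant. C4 bears a carbonyl oxygen outside the ring, and it is the carbonyl carbon of the lactone. O6 is the ring oxygen and has no neighbours besides C4 and C8. C8 bears no hydrogen; outside the ring it has a double bond to a carbon that carries two methyl groups.

The right-hand side takes the ring apart into two pairs of adjacent atoms. The pair C1 and C4 ends up in `CC(=O)[CH:1]=[C:4]=O`: C1 keeps its hydrogen and its acetyl group, C4 keeps its carbonyl oxygen and now stands between two double bonds, and the stereocentre at C1 is gone. The pair O6 and C8 ends up in `CC(C)=[C:8]=[O:6]`: C8 keeps its double bond to the carbon with the two methyl groups and now has a second double bond, to O6. The carbonyl group of the acetyl substituent and both methyl groups appear unchanged on the right-hand side. One neutral molecule stands on the left of the arrow, and two neutral molecules stand on the right.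

How far a bond has come means the share that it has made of its change in Wiberg bond order between the path's two ends; energies are electronic, at B3LYP-D3(BJ)/def2-SVP, in the gas phase, counted from the minimum at the reactant end of the path. The barrier comes to 49.0 kcal/mol, the reaction energy to +19.0 kcal/mol. The saddle point in numbers: C1-C8 1.69 Å (bond order 0.66) and C4-O6 2.44 Å (bond order 0.08). On the mean the two breaking bonds have come 62% of their way at the saddle point; the 53 steps of its class computed alike show a median of 57%, eight of ten between 54% and 62%: this step lies at the upper edge of that span, within a point of its end. Up to a reaction energy of +24.5 kcal/mol, their median, these steps make up the less uphill half, with saddle points at a median of 60%; the other half at 56%: in this class the bonds have come further at the saddle points of the less uphill steps; this step is of the less uphill half. Three classes, computed alike and ordered by their median reaction energies, each with that median and, behind it, the median of how far the bonds have come at its saddle points: a 1,3-dipolar cycloaddition of a nitrile oxide to a thiocarbonyl group, 64 steps: -35.4 kcal/mol, 23%; a 1,3-dipolar cycloaddition of an azimine to an alkene, 202 steps: -29.3 kcal/mol, 39%; this step's class, 53 steps: +24.5 kcal/mol, 57%. Of every 100 steps of this step's class 0 have the bond in C1-C8's place further along at the saddle point, 98 the one in C4-O6's place, and in 2 the two are level or no call can be made; in this step C4-O6 is the further along. Eight of ten or more of the steps of this step's class keep within 5 points of its median; allow for as much on a next step of the class. At the more reliable ωB97M-V/def2-TZVP the median reaction energy for the 1,3-dipolar cycloaddition of a nitrile oxide to a thiocarbonyl group would be about -45 kcal/mol in place of -35.4 kcal/mol.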